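`[CH:9]#[N+:2][CH2-:8].COC[C:1]#[CH:4]>>COC[C:1]1=[CH:4][CH:9]=[N:2][CH2:8]1`

`C[C:9]#[N+:2][CH2-:8].COC[C:1]#[CH:4]>>COC[C:1]1=[CH:4][C:9](C)=[N:2][CH2:8]1`

The two reactions shown share their class: either one, taken from left to right as drawn, is a 1,3-dipolar cycloaddition of a nitrile ylide to an alkyne.

The hydrogen member and the methyl member differ at C9 alone: the hydrogen member has a hydrogen there, the methyl member a methyl group. On the left-hand side of each stand two molecules, the nitrile ylide and the alkyne. In the ylide, C9 is triple-bonded to N2, N2 carries a positive formal charge, and its neighbour C8, a methylene end, carries a negative one. In the alkyne, C1 is triple-bonded to C4, and C1 bears a methoxymethyl group. The right-hand side is one molecule with a five-membered ring. That ring has two bonds the left-hand side lacks: C9-C4 and C8-C1. No bond is lost outright. C4-C1 is a double bond on the right-hand side, the carbon-nitrogen triple bond is a double bond there too, and the two formal charges are gone. On both sides the changed group sits directly on C9, an atom of the new bond C9-C4.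

One definition serves both members: right-hand side less left-hand side, taken between the separate, relaxed molecules of the two sides; a difference of 1.0 kcal/mol or less is too close to call; above that, the lower reaction energy is the more negative or less positive one; the level B3LYP-D3(BJ)/def2-SVP and electronic energy are common to the four reaction energies; the same structures, those optimised in the gas phase, are used in both media.

The hydrogen member's reaction energy in the gas phase amounts to -94.3 kcal/mol, the methyl member's to -95.3 kcal/mol; the two differ by 1.0 kcal/mol: too close to call.

Taken in a conductor-like polarizable continuum model of acetonitrile, the reaction energy is -93.1 kcal/mol in the hydrogen member's case and -94.6 kcal/mol in the methyl member's: a difference of 1.5 kcal/mol, and the methyl member lies lower.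

Subtracting the hydrogen member's reaction energy from the methyl member's gives the energy of a formal exchange: the methyl member's reaction forwards, the hydrogen member's backwards.

As the medium changes, the hydrogen member's reaction energy shifts by +1.2 kcal/mol, the methyl member's by +0.7 kcal/mol; with its sign, the difference is -1.0 kcal/mol before and -1.5 kcal/mol after the change, 0.5 kcal/mol apart.

In this class, where 330 pairs of 305 reactions are counted, signs aside, the median is 1.0 kcal/mol for a reaction energy's shift and 0.3 kcal/mol for a difference's change, and 0.6 kcal/mol bounds the change in eight pairs out of ten; a lower member is named in the gas phase in 193 pairs; in the conductor-like model of acetonitrile that member stays lower in 177, gives way in none, and the call is too close in 16; this pair was itself counted for the class.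

If a pair is a new one of this class, take the difference as it stands in the gas phase and use that value in the conductor-like model of acetonitrile: eight pairs out of ten stay within 0.6 kcal/mol; the ranking is kept in 177 of 193 ranked pairs; a difference changes by 0.3 kcal/mol in the median, a reaction energy on its own shifts by 1.0 kcal/mol: at least twice as much; what is measured is the change of medium, not the error of the continuum model.

This pair's own difference changes by 0.5 kcal/mol between the two settings, within the rule's 0.6 kcal/mol; and a ranking is possible in the conductor-like model of acetonitrile (the methyl member lower) but not in the gas phase.

How often such an estimate holds was counted on some computed cases of the class; for further cases it may hold less often.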